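What could a forecaster see here, and what lay out of sight? It had the drawn reaction, `O=[S:7]1(=O)[CH2:1][CH:6]=[C:2](c2ncco2)[C@H:9]1c1ccccc1>>O=[S:7]=O.c1ccc(/[CH:9]=[C:2](\c2ncco2)[CH:6]=[CH2:1])cc1`, with the bonds that change. It had no energy, no length and no charge from the calculation.

The reactant is a five-membered ring holding one sulfur with two oxygens on it. Within the ring, C1 is a methylene, C9 bears the phenyl group and C2 bears the oxazole ring. C6-C2 is the double bond as drawn. C1-S7 and C9-S7 break, sulfur dioxide leaves, C1-C6 rises to a double bond, C2-C9 rises to a double bond, and C6-C2 drops to a single bond. The step drawn here, read from left to right, is a cheletropic loss of sulfur dioxide from a 3-sulfolene to a diene.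

Three things have to be known: how high the barrier is, how long the two breaking bonds are at the top, and where on the path that top lies. The forecaster reasoned that the barrier would come from breaking two strong carbon-sulfur bonds while the new pi system was only partly formed. The phenyl and oxazole rings should conjugate with the emerging diene, and the forecaster expected the transition state to borrow some of that stabilisation. On the lengths, the forecaster reasoned that stretching C9-S7 would build benzylic character at C9 for the phenyl ring to delocalise. C1, a bare methylene, would get no such help, so C9-S7 was expected to be the longer of the two bonds. The forecaster pictured a structure with both bonds stretched, sulfur dioxide not yet free and the diene not yet flat. It concluded that the transition state would be central.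

Now the energies, and a convention has to come first: what follows is free energy (harmonic, 1 atm) at B3LYP-D3(BJ)/def2-SVP in the gas phase wherever nothing else is named, with each barrier counted from the reactant at its lowest located minimum. What is the balance of the whole step? The calculation reports a -5.8 kcal/mol reaction energy in free energy (harmonic, 1 atm) between the separate, relaxed molecules of the two sides at B3LYP-D3(BJ)/def2-SVP in the gas phase.

How high is the climb, and can one figure be trusted alone? One evaluation on the same structures yields a barrier in free energy (harmonic, 1 atm) above the reactant at its lowest located minimum at B3LYP/6-31G(d)//B3LYP-D3(BJ)/def2-SVP in the gas phase that comes to 18.0 kcal/mol. A further one yields a barrier in free energy (harmonic, 1 atm) above the reactant at its lowest located minimum at M06-2X/def2-TZVP//B3LYP-D3(BJ)/def2-SVP in the gas phase that comes to 27.1 kcal/mol. Beside these stands a barrier in free energy (harmonic, 1 atm) above the reactant at its lowest located minimum at PBE0-D3(BJ)/def2-TZVP//B3LYP-D3(BJ)/def2-SVP in the gas phase that comes to 28.1 kcal/mol. The reference figure is a barrier in free energy (harmonic, 1 atm) above the reactant at its lowest located minimum at B3LYP-D3(BJ)/def2-SVP in the gas phase that comes to 15.9 kcal/mol. The blind forecast of 29.0 kcal/mol for the barrier in free energy (harmonic, 1 atm) above the reactant at its lowest located minimum at B3LYP-D3(BJ)/def2-SVP in the gas phase lies 13.1 kcal/mol over the calculated value.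

What does a surrounding medium do to the climb? Going from the gas phase to the SMD (solvation model based on density) continuum model of acetonitrile at B3LYP-D3(BJ)/def2-SVP, in electronic energy, raises the barrier, counted from the reactant at its lowest located minimum, by 1.4 kcal/mol. For the other medium, going from the gas phase to the SMD (solvation model based on density) continuum model of toluene at B3LYP-D3(BJ)/def2-SVP, in electronic energy, moves the barrier, counted from the reactant at its lowest located minimum, by 0.7 kcal/mol, which counts as about the same.

Next come the two breaking bonds, each from its starting length. The path opens with a C1-S7 distance of 1.84 Å at the reactant end of the path, and the saddle point has a C1-S7 distance of 2.35 Å at the transition state. The forecast of 2.30 Å for C1-S7 is 0.05 Å shorter than the calculated value and counts as a hit. The other bond opens with a C9-S7 distance of 1.89 Å at the reactant end of the path and reaches a C9-S7 distance of 2.29 Å at the transition state. The forecast of 2.58 Å for C9-S7 is 0.29 Å longer than the calculated value. Side by side, C9-S7 at the transition state, 2.29 Å, is shorter than C1-S7, 2.35 Å. The forecast that C9-S7 would be the longer of the two bonds does not hold.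

Is this structure a true saddle point, and what moves in it? The optimised structure has a single imaginary frequency of 301i cm-1. Of the stretching of the two breaking bonds in the imaginary mode, C1-S7 makes up 66%.

That leaves the question of where on the path the structure lies, and for this the bonds have to be weighed as well as measured. The bond orders are of Wiberg's kind, in the IAO basis and the charges are IAO charges. The bond order of C1-S7 at the transition state, 0.31, and that of C9-S7, 0.34, are about the same. The carbon chain of the future diene shows C1-C6 with a bond order of 1.42 at the transition state, C2-C9 with a bond order of 1.26 and C6-C2 with a bond order of 1.43. Along the path the bonds change in one stage. How far has each breaking bond come? C1-S7 has covered 58% of the way to its product bond order at the transition state, and C9-S7 has covered 51% of the way to its product bond order. On average the two breaking bonds stand at 54% of their change in bond order, and the structure has a synchronicity of 0.94 at the transition state. The blind forecast that the transition state would be central holds: this is a central transition state. This step's reaction energy is better taken from ωB97M-V/def2-TZVP, which on the same geometries gives +2.4 kcal/mol in free energy. In free energy the step is therefore uphill, not downhill.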